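The step is drawn here: `[Pd+:6](<-[P:4](C(C)(C)C)(C(C)(C)C)C(C)(C)C)(<-[OH:3][B-:5](O)([c:2]1cccs1)O)[c:1]1c(nc(SC)nc1)C(=O)Nc1ncc(Cc2ccc(cc2)F)s1>>[Pd:6](<-[P:4](C(C)(C)C)(C(C)(C)C)C(C)(C)C)(<-[OH:3][B:5](O)O)([c:2]1sccc1)[c:1]1c(nc(nc1)SC)C(=O)Nc1sc(cn1)Cc1ccc(cc1)F`. At one end of the structure a fluorophenyl ring is tied by a methylene link to a thiazole ring, whose amino nitrogen is part of an amide. The carbonyl of that amide sits on a pyrimidine ring, which also carries a methylthio group, and the neighbouring ring carbon C1 is bonded to Pd6, a cationic centre. Pd6 carries tri-tert-butylphosphine through P4. A further ligand is O3, a hydroxyl oxygen of a boronate whose B5 bears a negative charge, two other hydroxyl groups and the thiophene ring through C2. At the start C2 is bound to B5 and already reaches the fourth site on Pd6. What happens here is the transmetalation of an aryl boronate to palladium. C2 leaves B5 for Pd6. The drawn end holds neutral boron with three hydroxyl groups, still attached to Pd6 through O3. A neural network potential named OrbMol v2 gave the coordinates and energies.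

The forecaster, seeing only the drawing, took palladium for a strongly electrophilic cationic centre and judged the system preorganised, with C2 already leaning on Pd6 opposite P4 and little reorganisation left to pay for. It reasoned that thiophene is electron rich and that its carbon on a negatively charged boron is a good nucleophile, so C2 should slide from B5 to Pd6 across a small barrier, most of it the cost of stretching C2-B5 before the new contact fully compensated. The phosphine opposite C2, it added, was a strong enough donor to keep that barrier from becoming trivial. It pictured an early saddle point, a bridged arrangement of Pd6, C2 and B5 with the thienyl ring tilted, in which the forming bond was already nearly made. It expected a large driving force, as the separated charges on metal and boronate collapsed in the gas phase into a neutral complex while a true palladium-carbon bond formed. Against that gain it set the weak contact left through O3 opposite C1, the carbon ligands sitting cis and the crowding from the tert-butyl groups, which offset only part of it.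

The potential stands in for ωB97M-V in def2-TZVPD. The bond to the metal comes first. Pd6-C2 moves from 2.37 Å through 2.15 Å at the top to 2.02 Å. For the forming bond at the saddle point the forecast stood at 2.20 Å, 0.05 Å too long. On the boron side, C2-B5 is 1.65 Å at the outset and 1.97 Å at the top. For the breaking bond at the transition state the guess came to 1.90 Å, 0.07 Å too short. The angle Pd6-C2-B5 runs from 86° at the outset to 80° at the top. Around Pd6, C2 faces P4 and O3 faces C1 at the top. At the top the angle P4-Pd6-C2 is 176°, at the finish 174°. B5-O3 measures 1.47 Å at the top, against 1.54 Å at the outset and 1.40 Å at the finish. Pd6-P4 moves from 2.35 Å at the outset to 2.39 Å at the top and to 2.47 Å at the finish. The scale is gas-phase electronic energy, from the starting form. The path crosses a 9.0 kcal/mol barrier. The path was followed from one starting conformer. On the barrier the forecaster gave 7.0 kcal/mol, which is 2.0 kcal/mol too low. The end lies 6.4 kcal/mol below the start. That top also gives a barrier of 15.4 kcal/mol for the way back. On end minus start the forecaster named -18.0 kcal/mol, which is 11.6 kcal/mol too low. This is a single step of the cycle, from a complex taken as formed.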